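The dipole `[CH2:6]=[NH+:8][CH2-:2]` is a chain of three heavy atoms. Its middle atom N8 carries one hydrogen and a formal positive charge. Its ends C6 and C2 are methylene groups with no substituent, C6 joined to N8 by a double bond and C2 carrying a formal negative charge. The alkene `CCOC(=O)[CH:7]=[C:1](C)C` has two different ends: C7 bears one hydrogen and the ethoxycarbonyl group, whereas C1 bears two methyl groups and no hydrogen.

The reaction as drawn is `[CH2:6]=[NH+:8][CH2-:2].CCOC(=O)[CH:7]=[C:1](C)C>>CCOC(=O)[C@@H:7]1[CH2:6][NH:8][CH2:2][C:1]1(C)C`. Two bonds form: C6-C7 joins one methylene end to the carbon bearing the ethoxycarbonyl group, and C2-C1 joins the other methylene end to the carbon bearing the two methyl groups. C7-C1 drops to a single bond, and C6-N8 drops to a single bond as well. A ring of five atoms closes, running C7, C6, N8, C2, C1. The formal charges of the dipole are gone in the drawn product `CCOC(=O)[C@@H:7]1[CH2:6][NH:8][CH2:2][C:1]1(C)C`, where N8 is a neutral nitrogen that keeps its hydrogen, C7 is a stereocentre and C1 is a ring carbon with its two methyl groups.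

The two rival paths make these same bonds and lead to this same product; they go by the names exo and endo. On the exo path the ethoxycarbonyl group points away from the dipole's middle atom, and on the endo path it points to the side of that atom. In both transition states the reacting atoms form a ring of five atoms, and the carbonyl group on C7 is s-cis, with its oxygen on the same side of its bond to C7 as the double bond C7-C1.

What would these two orientations do to the barriers? The forecaster reasoned that the unsubstituted ends of the dipole would neither repel nor attract the ethoxycarbonyl group in either orientation. It thought that the penalty from the two methyl groups on C1 would be identical on both paths. The endo arrangement was thought to allow a weak overlap between the carbonyl carbon and N8, and it should also cost a little in repulsion from the hydrogens of the dipole. The forecaster judged that these effects would nearly cancel for so small a dipole. The forecaster expected that the two barriers would be effectively the same.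

Unless the sentence names something else, read every energy as electronic energy at ωB97M-V/def2-TZVP on geometries from B3LYP-D3(BJ)/def2-SVP in the gas phase and every barrier as measured from the separated molecules. As to the ordering of the two paths, the blind forecast that the two barriers would come out about the same does not hold: the barrier in electronic energy above the separated molecules at ωB97M-V/def2-TZVP//B3LYP-D3(BJ)/def2-SVP in the gas phase on the endo path, -4.4 kcal/mol, is lower than that on the exo path, -2.5 kcal/mol. The blind forecast of 0.5 kcal/mol for the gap between the two barriers in electronic energy above the separated molecules at ωB97M-V/def2-TZVP//B3LYP-D3(BJ)/def2-SVP in the gas phase came out 1.4 kcal/mol too small.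

Set side by side in the calculation, the barrier in electronic energy above the separated molecules at ωB97M-V/def2-TZVP//B3LYP-D3(BJ)/def2-SVP in the gas phase of the exo path lies 1.9 kcal/mol above that of the endo path. The endo path is favoured over the exo path, of the paths computed.

How far along are the two saddle points? By bond order is meant the Wiberg bond order in the IAO basis, at B3LYP-D3(BJ)/def2-SVP. The transition state is early in both paths. For the forming bonds C6-C7 and C2-C1, the two paths are about the same in the mean share of their change in bond order that the two forming bonds have made, the share of its change in bond order that C6-C7 has made, the share of its change in bond order that C2-C1 has made and the synchronicity, all at the transition state.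

The ring of the product comes next: the reaction energy in electronic energy between the separate, relaxed molecules of the two sides at ωB97M-V/def2-TZVP//B3LYP-D3(BJ)/def2-SVP in the gas phase on the endo path, -70.6 kcal/mol, and that on the exo path, -70.7 kcal/mol, are about the same. Last comes a second comparison of the two barriers: the barrier in electronic energy above the separated molecules at B3LYP-D3(BJ)/def2-SVP in the gas phase on the endo path, -7.5 kcal/mol, is lower than that on the exo path, -5.2 kcal/mol.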